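`FC(F)(F)[C:6]#[N+:7][O-:5].COC[C:4]#[N:3]`

Which bonds does this step make, which does it lose, and what stands on each of its two sides? The ring of five atoms in which the bonds change, C4, O5, N7, C6 and N3, stands closed on the right of `FC(F)(F)[C:6]#[N+:7][O-:5].COC[C:4]#[N:3]>>COC[c:4]1[o:5][n:7][c:6](C(F)(F)F)[n:3]1`. As drawn, from left to right, this step is a 1,3-dipolar cycloaddition of a nitrile oxide to a cyano group.

On the left stand two molecules. The nitrile oxide `[O-:5][N+:7]#[C:6]C(F)(F)F` is a chain of C6, N7 and O5: a triple bond joins C6 and N7, N7 carries a formal positive charge and O5 a formal negative one. The trifluoromethyl group stands on C6. The other molecule, `COC[C:4]#[N:3]`, holds the cyano group, a triple bond between C4 and N3, and a methoxymethyl group stands on C4. On the right stands one molecule, `COC[c:4]1[n:3][c:6](C(F)(F)F)[n:7][o:5]1`, with a ring of one oxygen, two nitrogens and two carbons and with no formal charges. Two bonds form: C6-N3 joins the carbon end of the nitrile oxide to the nitrogen of the cyano group, and O5-C4 joins the oxygen of the nitrile oxide to the carbon of the cyano group. Each triple bond gives way to a double bond: with localised bonds drawn in the ring, C6-N7 and N3-C4 are double.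

In this class two molecules become one; both reaction energies are taken between the separate, relaxed molecules of the two sides, the reactant side's energy being taken off the product side's; a single level serves throughout, B3LYP-D3(BJ)/def2-SVP in the gas phase, for geometries and harmonic frequencies too; each species counts as an ideal gas at 1 atm, 298.15 K. The correction of this step is +18.1 kcal/mol: its reaction energy is -58.3 kcal/mol in electronic energy and -40.2 kcal/mol in free energy. The entropy term alone comes to +15.3 kcal/mol: the product is one molecule where two moved and turned freely, and that motion is now vibration; the rest of the correction, +2.8 kcal/mol, is zero-point energy and thermal enthalpy. Whatever the class, over 22,021 computed steps in which two molecules become one, the largest with 28 non-hydrogen atoms, around a median of +18.1 kcal/mol, four in five of the corrections lie from +16.1 kcal/mol to +19.7 kcal/mol; for a step whose class is not counted, that gives: electronic reaction energy plus 18.1 kcal/mol, margin 2.0 kcal/mol. That count is mostly of cycloadditions, though, and a whole class of any kind can lie outside its margin, often at about 15 kcal/mol. Counting this class alone, 66 steps give a median correction of +17.4 kcal/mol, four in five between +16.2 kcal/mol and +18.4 kcal/mol; the step told here stands inside that range. The class's rule gives a further step's reaction energy in free energy as its electronic reaction energy plus 17.4 kcal/mol, give or take 1.2 kcal/mol, as far as that range reaches from the median; what the margin covers is the correction's spread, not the error of a reaction energy. For this step the coarser estimate, -40.2 kcal/mol, meets the computed value to the tenth. The class's rule yields -58.3 kcal/mol plus 17.4 kcal/mol, that is -40.9 kcal/mol, and leaves 0.7 kcal/mol to the computed -40.2 kcal/mol: inside the class's margin of 1.2 kcal/mol; on this step the rule by the count of molecules is the closer of the two.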